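`CC[B:4](CC)[CH2:3][C:7](C(F)(F)F)=[O:6]`

B4-O6 has to be made and B4-C3 has to be broken in this reaction: `CC[B:4](CC)[CH2:3][C:7](C(F)(F)F)=[O:6]>>CC[B:4](CC)[O:6][C:7](C(F)(F)F)=[CH2:3]`. As drawn, from left to right, this step is a 1,3-shift of boron from carbon to oxygen in an alpha-boryl ketone. The reactant is an open-chain ketone with no ring in it. Its carbonyl carbon, C7, carries O6 through a double bond, the trifluoromethyl group on one side and the methylene carbon C3 on the other. C3 has two hydrogens and joins C7 to boron. B4 is bonded to three carbons: C3 and one from each of two ethyl groups. O6 is bonded to C7 alone. One atom, C7, stands between the old and the new partner of boron. As drawn, C3-C7 rises to a double bond and C7-O6 drops to a single bond. The product, `[CH2:3]=[C:7]([O:6][B:4](CC)CC)C(F)(F)F`, has O6 bonded to both C7 and B4; B4 now holds O6 and the two ethyl groups, and C3 is a terminal methylene carbon bonded to C7 alone. Both barriers are electronic energies in the gas phase, counted from the reactant at its lowest located minimum, on geometries from B3LYP-D3(BJ)/def2-SVP. From M06-2X/def2-TZVP to ωB97M-V/def2-TZVP this step's barrier goes from 13.8 kcal/mol to 13.9 kcal/mol: by +0.1 kcal/mol. Computed alike, 88 steps of its class show a median move of +0.5 kcal/mol; eight of ten of those steps lie between +0.1 kcal/mol and +1.0 kcal/mol: this step lies at the lower edge of that span. The class's median move, +0.5 kcal/mol, is slight, and the allowance is what counts; take what M06-2X/def2-TZVP gives for the barrier of a next step computed alike, add the class's median, and the result estimates the ωB97M-V/def2-TZVP barrier within an allowance of 0.5 kcal/mol: the sum lay that near in eight of ten or more of the steps counted. With no median added, this step's two barriers, 13.8 kcal/mol and 13.9 kcal/mol, are 0.1 kcal/mol apart; the sum with the median, 14.3 kcal/mol, is 0.4 kcal/mol off, within the allowance; for this one step adding the median widens the miss. This step is not among the 88 steps counted.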